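Can you take me through this step atom by atom, before we come to its numbers?

Look at the two alkene carbons in the drawing `[N-:9]=[N+:4]=[O:5].CC(=O)[C:2]1=[CH:6]CCCC1>>CC(=O)[C@:2]12CCCC[C@H:6]1[N:9]=[N:4][O:5]2`: C2 carries an acetyl group and a ring methylene, and C6 carries one hydrogen and a ring methylene.

The step drawn here, read from left to right, is a 1,3-dipolar cycloaddition of nitrous oxide to an alkene.

The left side holds two molecules. One is nitrous oxide, a chain of three atoms, N9, N4 and O5, with a formal negative charge on N9 and a formal positive charge on N4. The other is a methyl ketone whose acetyl group stands on a cyclohexene ring of six carbons, with C2 and C6 as the ends of its double bond. The right side holds one molecule, in which the two partners are joined. O5-C2 is a new bond, and N9-C6 is a new bond. C2-C6 drops to a single bond, and O5-N4 drops to a single bond. Both formal charges are gone on the product side. A new ring of five atoms, C2, C6, N9, N4 and O5, shares the C2-C6 edge with the carbocycle. C2 and C6 are both stereocentres as drawn, and C2 bears no hydrogen.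

All energies are electronic energies in the gas phase; reaction energies are differences between the separate, relaxed molecules of the two sides; the geometries come from B3LYP-D3(BJ)/def2-SVP and stay the same at both levels. This step's reaction energy reads -4.4 kcal/mol at B3LYP-D3(BJ)/def2-SVP and 0.3 kcal/mol at B3LYP-D3(BJ)/def2-TZVP; that is a shift of +4.7 kcal/mol; the reaction energy's sign turns between the two levels. Over 152 counted steps of this class, the same change of level shifts the reaction energy by +4.0 kcal/mol in the median, by +3.4 kcal/mol to +4.7 kcal/mol in eight of ten; among those counted, this step lies at the upper end of that span. Given a further step of the class, add 4.0 kcal/mol to the value at B3LYP-D3(BJ)/def2-SVP, and the result estimates that step's reaction energy at B3LYP-D3(BJ)/def2-TZVP, allowing 0.7 kcal/mol (how far that span reaches from its median); what the margin covers is the shift's spread among the counted steps, not the error of either level. Worked on this step, -4.4 kcal/mol plus 4.0 kcal/mol makes -0.4 kcal/mol, where B3LYP-D3(BJ)/def2-TZVP gives 0.3 kcal/mol, 0.7 kcal/mol away, inside the margin. With the geometries unchanged, a better level, ωB97M-V/def2-TZVP, gives this step a reaction energy of -9.7 kcal/mol. In electronic energy the step is therefore downhill, not uphill.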